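`O=[C:9]=[C:2](F)F.Cl[C:3]#[CH:5]>>O=[C:9]1[C:2](F)(F)[C:3](Cl)=[CH:5]1`

`O=[C:9]=[C:2](F)F.FC(F)(F)[C:3]#[CH:5]>>O=[C:9]1[C:2](F)(F)[C:3](C(F)(F)F)=[CH:5]1`

Read from left to right, both reactions drawn here are of one class: each is a [2+2] cycloaddition of a ketene with an alkyne to a cyclobutenone.

The single change between the two structures lies on C3 of the alkyne: the chloro member has a chlorine atom there, and the trifluoromethyl member has a trifluoromethyl group. The ketene is the same molecule in both, difluoroketene, `O=[C:9]=[C:2](F)F`, in which C9 carries the oxygen and is doubly bonded to C2, and C2 carries two fluorine atoms. The alkyne of the chloro member is `Cl[C:3]#[CH:5]`, and that of the trifluoromethyl member is `FC(F)(F)[C:3]#[CH:5]`. In each, C3 is triply bonded to C5, and C5 carries a hydrogen atom. In both members two bonds form, C2-C3 and C9-C5, and no bond breaks. C2-C9 drops to a single bond, and C5-C3 becomes a double bond. The varied group sits directly on a reacting atom: C3 is one end of the new bond C2-C3. The group itself forms no new bond. Each product contains a four-membered ring. In that ring C9 is the carbonyl carbon, C2 carries both fluorine atoms, and C3 is doubly bonded to C5 and keeps the varied group. The products are `O=C1C=C(Cl)C1(F)F` for the chloro member and `O=C1C=C(C(F)(F)F)C1(F)F` for the trifluoromethyl member.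

The energies in both media rest on the geometries optimised in the gas phase; which barrier is the lower is said only for gaps over 1.0 kcal/mol; the zero of both barriers is the separated molecules; all barriers here are electronic energies from one level, B3LYP-D3(BJ)/def2-SVP.

In the gas phase one finds a barrier of 5.3 kcal/mol for the chloro member and of 8.3 kcal/mol for the trifluoromethyl member, a gap of 3.0 kcal/mol with the chloro member as the lower.

For the chloro member the barrier in a conductor-like polarizable continuum model of toluene is 4.5 kcal/mol, for the trifluoromethyl member it is 8.0 kcal/mol, a gap of 3.5 kcal/mol with the chloro member as the lower.

Set against the gas phase, the conductor-like model of toluene moves the chloro member's barrier by -0.8 kcal/mol and the trifluoromethyl member's by -0.3 kcal/mol: the gap (the trifluoromethyl member's barrier less the chloro member's) goes from +3.0 kcal/mol to +3.5 kcal/mol and so moves by 0.5 kcal/mol.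

Over 71 counted pairs, made of 65 reactions of this class, a gap moves by 0.3 kcal/mol in the median where a barrier moves by 0.8 kcal/mol (sizes alone), and by 0.8 kcal/mol or less in eight pairs of ten; taken over the 60 pairs whose gap is called in the gas phase: the same order in the conductor-like model of toluene in 58, the other order in none, too close to call in 2; the class's count takes in this pair too.

If a further pair of this class is in question, the gap in the conductor-like model of toluene is usually found within 0.8 kcal/mol of the gap in the gas phase; a single barrier is another matter: its median move, 0.8 kcal/mol, is at least twice the gap's, 0.3 kcal/mol; what is counted is what the change of medium does to a pair's gap, not the error of the continuum model.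

Worked on this pair: a move of 0.5 kcal/mol, within the allowance of 0.8 kcal/mol; and the order stands: the lower barrier is the chloro member's in the gas phase and in the conductor-like model of toluene.

How often such an estimate holds was counted on some computed cases of the class; for further cases it may hold less often.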